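Bonds to make, in `c1coc(/[CH:8]=[CH:9]/[CH:1]=[CH2:4])c1.CCC[CH:2]=[O:3]>>CCC[C@H:2]1[CH2:4][CH:1]=[CH:9][C@@H:8](c2ccco2)[O:3]1`: C4-C2 and C8-O3 are the new bonds. C2-O3 drops to a single bond, C4-C1 drops to a single bond and C9-C8 drops to a single bond, while C1-C9 rises to a double bond. The six atoms C2, C4, C1, C9, C8 and O3 make up the new ring. The furan ring on C8 and the propyl group on C2 are drawn alike on both sides.

The step drawn here, read from left to right, is a hetero-Diels-Alder reaction of a diene with a heterodienophile.

What I want pinned down for this step: how high is the barrier? Which kind of energy is it counted in, and from which starting point? What does each kind of energy make of the same saddle point?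

Convention for these notes: what follows is electronic energy at ωB97M-V/def2-TZVP on geometries from B3LYP-D3(BJ)/def2-SVP in the gas phase, with each barrier counted from the separated molecules, wherever nothing else is named. The calculation starts the ladder from a barrier that comes to 25.7 kcal/mol above the separated molecules, in electronic energy at ωB97M-V/def2-TZVP//B3LYP-D3(BJ)/def2-SVP in the gas phase.

Now the kinds of energy, one at a time. Zero-point energy brings a barrier that comes to 27.9 kcal/mol above the separated molecules, in electronic energy with zero-point energy at ωB97M-V/def2-TZVP//B3LYP-D3(BJ)/def2-SVP in the gas phase. Enthalpy comes in as a barrier that comes to 26.9 kcal/mol above the separated molecules, in enthalpy at ωB97M-V/def2-TZVP//B3LYP-D3(BJ)/def2-SVP in the gas phase. Free energy in the harmonic treatment stands as a barrier that comes to 41.2 kcal/mol above the separated molecules, in free energy (harmonic, 1 atm) at ωB97M-V/def2-TZVP//B3LYP-D3(BJ)/def2-SVP in the gas phase.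

Grimme's treatment of low modes gives each vibration an entropy between that of a harmonic oscillator and that of a free rotor, closer to the rotor the softer the vibration, while zero-point energy and enthalpy stay harmonic. That treatment comes out as a barrier that comes to 42.1 kcal/mol above the separated molecules, in free energy (low modes after Grimme, 1 atm) at ωB97M-V/def2-TZVP//B3LYP-D3(BJ)/def2-SVP in the gas phase.

Then the standard state. The harmonic free energy in the other standard state stands as a barrier that comes to 39.3 kcal/mol above the separated molecules, in free energy (harmonic, 1 M) at ωB97M-V/def2-TZVP//B3LYP-D3(BJ)/def2-SVP in the gas phase. The low-mode version in that state comes out as a barrier that comes to 40.2 kcal/mol above the separated molecules, in free energy (low modes after Grimme, 1 M) at ωB97M-V/def2-TZVP//B3LYP-D3(BJ)/def2-SVP in the gas phase.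

The other question is the starting point. Two partners offer two zeros. From the complex, the calculation shows a barrier that comes to 28.8 kcal/mol above the complex of the two partners, in electronic energy at ωB97M-V/def2-TZVP//B3LYP-D3(BJ)/def2-SVP in the gas phase. On that zero, free energy shows a barrier that comes to 32.9 kcal/mol above the complex of the two partners, in free energy (harmonic, 1 M) at ωB97M-V/def2-TZVP//B3LYP-D3(BJ)/def2-SVP in the gas phase.

Between the two zeros themselves, counted from the complex of the two partners the barrier in electronic energy at B3LYP-D3(BJ)/def2-SVP in the gas phase is 4.6 kcal/mol higher than counted from the separated molecules. One caution: in a basis of this size each partner borrows the other's basis functions once the two are close, which lowers the complex and the transition state by a few kcal/mol against the separated molecules (basis-set superposition).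

Now where the step leads. The step shows a reaction energy that comes to -11.2 kcal/mol between the minima at the two ends of the path, in electronic energy at B3LYP-D3(BJ)/def2-SVP in the gas phase. It ends on a reaction energy that comes to -15.1 kcal/mol between the minima at the two ends of the path, in electronic energy at ωB97M-V/def2-TZVP//B3LYP-D3(BJ)/def2-SVP in the gas phase.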